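How far along its path does the saddle point of this step lie, and does the step go with others of its class?

Let us read it from the drawing, `O=C(C(F)(F)F)[C@@H:7]1[CH:8]=[CH:5][CH2:1][O:6][S@@:2]1=O>>O=C(C(F)(F)F)/[CH:7]=[CH:8]\[CH:5]=[CH2:1].O=[S:2]=[O:6]`, and begin with what sits on and next to the reacting atoms. C7 is a ring carbon that bears one hydrogen and a carbonyl group. The carbonyl carbon carries a trifluoromethyl group, which stands one atom away from C7. C7 is bonded to S2 on one side and to C8 on the other. S2 bears a doubly bonded oxygen outside the ring and is joined to O6 inside it. O6 is joined to C1, a methylene carbon, and C1 is joined to C5. C5 and C8 each bear one hydrogen, and the ring's carbon-carbon double bond lies between them. Counting C7, C8, C5, C1, O6 and S2 gives a ring of six atoms in the reactant.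

As drawn, from left to right, this step is a retro-hetero-Diels-Alder loss of sulfur dioxide from a sultine to a diene.

Now the bonds. The ring opens at two places: C7-S2 breaks and C1-O6 breaks. No bond forms between atoms that were apart in the reactant. The carbon chain is rewritten instead: C7-C8 rises to a double bond, C8-C5 drops to a single bond, and C5-C1 rises to a double bond. On the sulfur side, O6-S2 rises to a double bond. Sulfur dioxide, `O=[S:2]=[O:6]`, leaves with S2, O6 and the oxygen that S2 already bore. What stays behind is the diene `[CH2:1]=[CH:5]/[CH:8]=[CH:7]\C(=O)C(F)(F)F`. The carbonyl group remains on C7, at one end of the diene, and C1 is the methylene at the other end.

At the saddle point the reacting atoms form a ring of six atoms. Its shape is exo and s-cis: the non-reacting carbonyl group on C7 has its oxygen on the same side of its bond to C7 as the forming double bond C7-C8.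

So how far have C7-S2 and C1-O6 come at the saddle point, and where does that stand among the steps of this class?

Counted from the minimum at the reactant end of the path, the energies are electronic, at B3LYP-D3(BJ)/def2-SVP in the gas phase; how far a bond has come is measured by the share made of its change in Wiberg bond order from end to end of the path. 15.4 kcal/mol up to the saddle point, +3.9 kcal/mol from end to end of the path. At the saddle point C7-S2 measures 2.57 Å (bond order 0.26) and C1-O6 measures 1.92 Å (bond order 0.43). There the two breaking bonds have come 59% of their way on the mean; in its class, 276 steps computed alike, the median is 55% and eight of ten lie between 53% and 57%: this step lies over the upper end of that span. Of these steps the half with a reaction energy of +7.3 kcal/mol or under has its saddle points at a median of 54%, the other half at 56%: in this class the bonds have come less far at the saddle points of the less uphill steps; this step is of the less uphill half. From class to class: of the 167 classes computed alike, the third whose median reaction energies are the most downhill (-107.9 kcal/mol to -35.0 kcal/mol) has its classes' saddle points at a median of 26%, the middle third 39%, the third at the uphill end (-7.8 kcal/mol to +38.4 kcal/mol) 51%; this step's class, at +7.3 kcal/mol, is of the last third; for related steps textbooks know this direction, the more downhill the earlier the saddle point, as the Hammond postulate. Within 2 points of the median of this step's class: there lie eight of ten or more of its steps, and so much a next step of the class has to allow for; less far the less uphill that next step is.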